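Trust nothing that is not drawn, and start at the reactant end of the path, with two separate molecules and no new bond between them. The reaction as drawn is `CS(=O)(=O)[N:3]=[N+:1]=[N-:2].C/[CH:9]=[CH:4]/OC(F)(F)F>>CS(=O)(=O)[N:3]1[N:1]=[N:2][C@H:9](C)[C@H:4]1OC(F)(F)F`. As drawn, from left to right, this step is a 1,3-dipolar cycloaddition of an azide to an alkene.

Read the azide atom by atom: N3 carries the sulfonyl group, N1 stands in the middle of the chain with the formal positive charge, and N2 stands at its free end with the formal negative charge. Read the alkene the same way: C4 carries an oxygen with a trifluoromethyl group on it, C9 carries a methyl group, and a double bond joins the two carbons.

The drawing demands two new bonds and names them: N3-C4 forms and N2-C9 forms. Each reaches from the azide to the alkene. N3-N1 drops to a single bond, and C4-C9 drops to a single bond. The product as drawn holds a ring of five atoms. Walking round it from N3, one meets N1, N2, C9 and C4, and then N3 again. The sulfonyl group stays on N3, the oxygen stays on C4 and the methyl group stays on C9. Both C4 and C9 are drawn as stereocentres in the product, each with one hydrogen.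

What the path costs is a matter for the calculation, on stated terms. Throughout, energies are given in electronic energy at B3LYP-D3(BJ)/def2-SVP in the gas phase and a barrier is counted from the complex of the two partners, unless something else is named. Likewise, by bond order is meant the Wiberg bond order in the IAO basis, by charge the IAO charge.

Start with the atoms that must meet. What separates N3 from C4, and N2 from C9, at an opening point of the path? 4% into the stretch of the path in which the bonds change, the electronic energy at B3LYP-D3(BJ)/def2-SVP in the gas phase stands at 13.4 kcal/mol above the complex of the two partners; N3-C4 is 2.44 Å long (bond order 0.06), N2-C9 is 2.56 Å long (0.07).

Where does the transition state lie? The transition state is reached at 41% of the stretch of the path in which the bonds change. How high is that saddle point? The calculation puts it at a 21.2 kcal/mol barrier in electronic energy above the complex of the two partners at B3LYP-D3(BJ)/def2-SVP in the gas phase. Beside it stands a 26.0 kcal/mol barrier in electronic energy above the complex of the two partners at ωB97M-V/def2-TZVP//B3LYP-D3(BJ)/def2-SVP in the gas phase. And how far have the two forming bonds come by then? Early or late is judged here by the bond orders: on average the two forming bonds have come 34% of their way at the transition state (early under 40%, late over 60%), which makes it early; the place on the way, in per cent of the stretch, is a second measure.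

The path runs in one stage. What do N3-C4 and N2-C9 measure beyond the saddle point? 97% into the stretch of the path in which the bonds change, the electronic energy at B3LYP-D3(BJ)/def2-SVP in the gas phase stands at 9.8 kcal/mol below the complex of the two partners; N3-C4 is 1.59 Å long (bond order 0.89), N2-C9 is 1.52 Å long (0.95). Careful: the point at 97% of that stretch is not the path's end: its energy stands 12.1 kcal/mol above the minimum at the product end of the path. The calculation finds a reaction energy of -21.9 kcal/mol in electronic energy between the minima at the two ends of the path at B3LYP-D3(BJ)/def2-SVP in the gas phase.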